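Start with what the forecaster had on the desk: the drawn structures, the list of bonds that change, the level and medium of the calculation, and no computed number at all. It could see no length, no bond order and no energy from the calculation.

The reaction as drawn is `CC(C)/[CH:9]=[S+:1]/[O-:7].c1cncc(C[C:4]#[CH:6])c1>>CC(C)[C@H:9]1[S:1][O:7][CH:6]=[C:4]1Cc1cccnc1`. As drawn, from left to right, this step is a 1,3-dipolar cycloaddition of a sulfine (a thiocarbonyl oxide) to an alkyne. Partner A is `CC(C)/[CH:9]=[S+:1]/[O-:7]`, which bears S1, O7 and C9, and partner B is `[CH:6]#[C:4]Cc1cccnc1`, which bears C4 and C6.

The drawing itself says a good deal. In partner A, C9 carries an isopropyl group and one hydrogen, and it is double-bonded to S1, which bears a formal positive charge. O7 hangs on S1 and bears the formal negative charge. In partner B, C6 is the terminal alkyne carbon with its hydrogen, and C4 is the inner alkyne carbon, tied through a methylene group to a pyridine ring. Two bonds form, C9-C4 and O7-C6, and the product is a five-membered ring of C9, S1, O7, C6 and C4. C9-S1 drops to a single bond, and the triple bond C4-C6 ends as a double bond in the ring. The isopropyl group stays on C9 and the pyridylmethyl arm stays on C4.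

The forecaster reasoned that the two ends of the dipole would behave differently, with a soft carbon at C9 and a hard oxygen at O7. It reasoned that the pyridylmethyl group would activate the alkyne only weakly. From this the forecaster expected the carbon-carbon bond to lead and the oxygen-carbon bond to lag, with the oxygen-carbon distance the longer of the two at the transition state. For the barrier, the forecaster reasoned that an alkyne would have to bend away from its linear shape, and that a reactive sulfine should keep that cost in check. The forecaster pictured a central transition state.

Now the calculation. The transition state has a single imaginary frequency of 463i cm-1, and the path runs in one stage.

Take the carbon end of the ring. The optimised structure has C9-C4 measuring 2.28 Å at the transition state, and the path ends with C9-C4 measuring 1.52 Å at the product end of the path. The blind forecast of 2.20 Å for C9-C4 at the transition state was 0.08 Å too short, which counts as a hit.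

Over at the oxygen end, the same structure has O7-C6 measuring 2.08 Å, and the path ends with O7-C6 measuring 1.35 Å at the product end of the path. The blind forecast of 2.50 Å for O7-C6 at the transition state was 0.42 Å too long.

The next question is how much bonding is present. Next come the bond orders. Charges are IAO charges and bond orders are Wiberg bond orders in the IAO basis, at B3LYP-D3(BJ)/def2-SVP. The two new links stand at C9-C4 with a bond order of 0.33 at the transition state and O7-C6 with a bond order of 0.33. The bonds already present in the partners show C9-S1 with a bond order of 1.35, C4-C6 with a bond order of 2.47 and S1-O7 with a bond order of 1.14. How far along is that? C9-C4 has covered 33% of the way to its product bond order, and O7-C6 has covered 29% of the way to its product bond order. The two forming bonds have made 31% of their change in bond order on average. The blind forecast that the transition state would be central does not hold: this is an early transition state.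

What about the two new links measured against each other? C9-C4 and O7-C6 are about equally far along at the transition state. Of the stretching of the two forming bonds in the imaginary mode, C9-C4 makes up 52%.

The energy comes last, and it starts with a convention. Unless something else is named, an energy here is an electronic energy at ωB97M-V/def2-TZVP on geometries from B3LYP-D3(BJ)/def2-SVP in the gas phase, and a barrier is counted from the complex of the two partners. The step as a whole comes with a reaction energy of -47.4 kcal/mol in electronic energy between the minima at the two ends of the path at ωB97M-V/def2-TZVP//B3LYP-D3(BJ)/def2-SVP in the gas phase. The orbitals of the two partners come next. The gap from the HOMO of partner A to the LUMO of partner B at B3LYP-D3(BJ)/def2-SVP, 5.8 eV, is larger than the gap from the HOMO of partner B to the LUMO of partner A at B3LYP-D3(BJ)/def2-SVP, 5.0 eV.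

Next comes the cost of getting each partner into shape. The 12.5 kcal/mol of electronic energy to distort partner A, the 11.4 kcal/mol of electronic energy to distort partner B and the electronic interaction energy of -13.3 kcal/mol between them add up to the barrier of 10.6 kcal/mol in electronic energy above the separated molecules at B3LYP-D3(BJ)/def2-SVP in the gas phase.

The height of the step from the complex remains. The calculation arrives at a barrier in electronic energy above the complex of the two partners at ωB97M-V/def2-TZVP//B3LYP-D3(BJ)/def2-SVP in the gas phase that comes to 28.2 kcal/mol. The blind forecast of 16.0 kcal/mol for the barrier in electronic energy above the complex of the two partners at ωB97M-V/def2-TZVP//B3LYP-D3(BJ)/def2-SVP in the gas phase was 12.2 kcal/mol too low.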